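`O[C@@H]1[C@H]2C=[CH:7][C@@H:1]1[O:4]2`

Three bonds have to be made or broken, C7-H1, C1-H1 and C1-C7, in the labelled reaction `O[C@@H]1[C@H]2C=[CH:7][C@@H:1]1[O:4]2>>O[C@@H]1[C@@H](C=[CH2:7])[O+:4]=[C-:1]1`. The bonds that change in this step: a carbon-hydrogen bond forms, a carbon-carbon bond breaks, a carbon-hydrogen bond breaks and a carbon-oxygen single bond becomes a double bond; the members of its class, steps that start from one molecule, drawn from two public data sets and recomputed here, share this pattern. The sorting looks at the changing bonds and at which of them share an atom, at nothing beyond in the molecule; the members hold up to 10 non-hydrogen atoms.

The reactant is a bridged bicyclic skeleton of five carbons and one oxygen, with a single hydroxyl group as its substituent. C1 is one bridgehead, and an unlabelled carbon is the other. Three bridges link them: O4 alone, the hydroxyl-bearing carbon alone, and a two-carbon alkene unit that ends at C7. Three rings can be traced in this drawing: a four-membered ring of C1, O4, the other bridgehead and the hydroxyl-bearing carbon, and two five-membered rings that both contain the alkene unit. C1 bears H1 and is bonded to C7, O4 and the hydroxyl-bearing carbon. C7 carries one hydrogen of its own, and O4 has two single bonds, one to each bridgehead. In the step, C1-C7 breaks, and both five-membered rings open. C1-H1 breaks and C7-H1 forms, on the same hydrogen, while C1-O4 rises to a double bond. In the product, C7 is the methylene end of a vinyl group on the former bridgehead, C1 bears a formal negative charge and no hydrogen, and O4 bears a formal positive charge. At the saddle point, C1, C7 and H1 form a ring of three atoms, and O4 lies outside it.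

The two barriers told here count from the minimum at the reactant end of the path; in this class one molecule passes through the saddle point; all at B3LYP-D3(BJ)/def2-SVP, geometries and harmonic frequencies too, as an ideal gas at 298.15 K and 1 atm. A Gibbs free energy of activation adds to the electronic barrier the changes in zero-point energy, thermal enthalpy and, times minus the temperature, entropy. This step has an electronic barrier of 72.9 kcal/mol; in free energy it stands at 68.0 kcal/mol: a correction of -4.9 kcal/mol. -0.7 kcal/mol is the entropy term by itself: translation and nearly all rotation of the single molecule carry through to the saddle point unchanged. 199 steps counted for the class: a median correction of -4.2 kcal/mol, four in five between -6.1 kcal/mol and -3.2 kcal/mol; this step's correction lies inside that range. The rule to carry over: electronic barrier less 4.2 kcal/mol gives the barrier in free energy, within 1.9 kcal/mol for at least four in five counted steps. 72.9 kcal/mol less 4.2 kcal/mol leaves 68.7 kcal/mol; computed: 68.0 kcal/mol; the gap, 0.7 kcal/mol, lies inside the margin.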